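Two bonds have to break in `C[N:8]1[CH:1]=[C:4](F)[C:2](=O)[C:9]1=[O:6]>>C/[N:8]=[CH:1]/[C:4](F)=[C:2]=O.[C-:9]#[O+:6]`: N8-C9 and C9-C2. None is drawn as forming. Both end on C9, the carbon that also carries O6.

The reactant `C[N:8]1[CH:1]=[C:4](F)[C:2](=O)[C:9]1=[O:6]` is a five-membered ring with a methyl group on its nitrogen, a fluorine on one ring carbon and two neighbouring carbonyl groups. In the ring, N8 is bonded to C1 and C9, C1 to C4, C4 to C2, and C2 to C9. C4 carries the fluorine, N8 the methyl group, C2 and C9 an oxygen each.

Once C9 has left with O6 as `[C-:9]#[O+:6]`, the remaining atoms form the open chain `C/[N:8]=[CH:1]/[C:4](F)=[C:2]=O`. The chain keeps the methyl group on N8 and the fluorine on C4, and C2 keeps its oxygen. N8 and C2 are then joined only through C1 and C4. Reading the two ends against each other, N8-C1 rises to a double bond, C4-C1 drops to a single bond, C2-C4 rises to a double bond, and C9-O6 rises to a triple bond.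

The step drawn here, read from left to right, is a loss of carbon monoxide from a pyrrole-2,3-dione to an imidoylketene.

What stays open is how the two breaks on C9 run along the path, and how high the path climbs. What follows is electronic energy at B3LYP-D3(BJ)/def2-SVP in the gas phase, with each barrier counted from the minimum at the reactant end of the path, wherever nothing else is named. Bond orders are Wiberg bond orders in the IAO basis and charges are IAO charges.

The atom to watch on the way is C9, with its bonds to N8 and C2. In the calculation, once 24% of the stretch of the path in which the bonds change lies behind, the electronic energy at B3LYP-D3(BJ)/def2-SVP in the gas phase has come to 31.3 kcal/mol above the minimum at the reactant end of the path; N8-C9 measures 1.74 Å (bond order 0.71), C9-C2 measures 1.80 Å (0.70).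

Do N8-C9 and C9-C2 change together, or one after the other? Along the path N8-C9 changes before C9-C2. N8-C9 is half changed at 32% of the stretch of the path in which the bonds change, and C9-C2 is half changed at 47% of that stretch. The path has a single stage.

Where, on the way from the ring to the open chain, does the transition state lie? The transition state lies at 63% of the stretch of the path in which the bonds change. How far have the bond changes come there? Judged by how far the bond changes have come at the transition state, 78% on average (under 40% early, over 60% late), the transition state is late; the per cent of the stretch says where it lies on the way, which is another measure.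

How high does the path climb to reach that transition state? The calculation finds a barrier that comes to 46.7 kcal/mol above the minimum at the reactant end of the path, in electronic energy at B3LYP-D3(BJ)/def2-SVP in the gas phase. Beside it stands a barrier that comes to 44.4 kcal/mol above the minimum at the reactant end of the path, in electronic energy at ωB97M-V/def2-TZVP//B3LYP-D3(BJ)/def2-SVP in the gas phase.

Then C9 again: once 74% of the stretch of the path in which the bonds change lies behind, the electronic energy at B3LYP-D3(BJ)/def2-SVP in the gas phase has come to 46.4 kcal/mol above the minimum at the reactant end of the path; N8-C9 measures 2.36 Å (bond order 0.16), C9-C2 measures 2.42 Å (0.15). The point at 74% of that stretch is not the path's end: its energy stands 5.1 kcal/mol above the minimum at the product end of the path. The calculation gives a reaction energy of 41.3 kcal/mol between the minima at the two ends of the path, in electronic energy at B3LYP-D3(BJ)/def2-SVP in the gas phase. B3LYP-D3(BJ)/def2-SVP puts this step's reaction energy too high: on the same geometries ωB97M-V/def2-TZVP gives +33.4 kcal/mol.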